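At the reactant end of the path stand two partners, `CCC(=O)[C:4]#[N+:3][S-:1]` and `CC/[CH:9]=[N:2]/C`, each with its bonds as drawn. In the nitrile sulfide, C4 carries a propanoyl group and is triply bonded to N3; N3 has a formal positive charge, and S1, bonded to N3, has a formal negative charge. In the imine, C9 carries an ethyl group and a hydrogen and is doubly bonded to N2, and N2 carries a methyl group. The whole change, as drawn, is `CCC(=O)[C:4]#[N+:3][S-:1].CC/[CH:9]=[N:2]/C>>CCC(=O)[C:4]1=[N:3][S:1][N:2](C)[C@@H:9]1CC`. As drawn, from left to right, this step is a 1,3-dipolar cycloaddition of a nitrile sulfide to an imine. This way round is one of two ways in which these two partners could add; calculation alone does not settle which way such partners take in an experiment.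

Setting the two sides of the drawing against each other gives the bookkeeping. C4-C9 forms, and S1-N2 forms. C4-N3 is triple on the left and double on the right, and C9-N2 drops to a single bond. The formal charges on N3 and S1 are absent on the right. In the nitrile sulfide, C4 and S1 are both joined to N3, so N3 stands between them in the new ring. Going round that ring from C4, the atoms are N3, S1, N2 and C9. The drawn product holds a five-membered ring of two carbons, two nitrogens and one sulfur. The propanoyl group stays on C4, the methyl group stays on N2, and C9, with its ethyl group and hydrogen, is a stereocentre on the right.

Energies and bond orders now come in. Here the level is B3LYP-D3(BJ)/def2-SVP in the gas phase, energies are told in electronic energy and a barrier is measured from the complex of the two partners, save where something else is named. The bond orders are of Wiberg's kind, in the IAO basis.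

How far apart do C4 and C9 stand on the path, and S1 and N2? The point at 1% of the stretch of the path in which the bonds change has an electronic energy at B3LYP-D3(BJ)/def2-SVP in the gas phase of 7.0 kcal/mol above the complex of the two partners, with 2.52 Å for C4-C9 (bond order 0.06), 3.02 Å for S1-N2 (0.04).

Where on the path does the transition state lie? The transition state comes at 36% of the stretch of the path in which the bonds change. How high is the barrier there? The saddle point has a 13.4 kcal/mol barrier above the complex of the two partners, in electronic energy at B3LYP-D3(BJ)/def2-SVP in the gas phase. Beside it stands a 16.6 kcal/mol barrier above the complex of the two partners, in electronic energy at ωB97M-V/def2-TZVP//B3LYP-D3(BJ)/def2-SVP in the gas phase. How far have the bond changes come at that point? Judged by how far the bond changes have come at the transition state, 31% on average (under 40% early, over 60% late), the transition state is early; the per cent of the stretch says where it lies on the way, which is another measure. Along the path the bonds change in one stage.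

What do C4-C9 and S1-N2 show at the close of the stretch? The point at 100% of the stretch of the path in which the bonds change has an electronic energy at B3LYP-D3(BJ)/def2-SVP in the gas phase of 20.5 kcal/mol below the complex of the two partners, with 1.53 Å for C4-C9 (bond order 0.96), 1.98 Å for S1-N2 (0.86). At 100% of that stretch the path is not yet at its end: the energy there lies 7.5 kcal/mol above the minimum at the product end of the path. For the step as drawn, the calculation gives a reaction energy of -28.0 kcal/mol between the minima at the two ends of the path, in electronic energy at B3LYP-D3(BJ)/def2-SVP in the gas phase. On the same geometries the more reliable ωB97M-V/def2-TZVP gives this step a reaction energy of -40.6 kcal/mol.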